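Which groups sit on or next to the reacting atoms in `Cl[C:5]1=[C:7](c2ccco2)[C@@H:8]2CC[C@H:6]1[C:1]2=[O:9]>>[O+:9]#[C-:1].Cl[C:5]1=[CH:6]CC[CH:8]=[C:7]1c1ccco1`?

As drawn, from left to right, this step is a cheletropic loss of carbon monoxide from a cyclic ketone to a diene.

The ketone carbon C1, double-bonded to O9, is the atom that leaves, and its two neighbours are C6 and C8. Each of these two carries one hydrogen, and a chain of two methylene groups links them. C6 is also joined to C5, which bears the chlorine. C8 is also joined to C7, which bears a furyl group through the furan carbon next to the ring oxygen. C5 and C7 are double-bonded to each other, and this pair forms a second two-carbon link between C6 and C8. The reactant is a bicyclic ketone in which C1 spans a six-membered ring.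

Which bonds change? C6-C1 breaks, and C8-C1 breaks in the same step. C6-C5 rises to a double bond, C7-C8 rises to a double bond, and C5-C7 drops to a single bond. C1-O9 becomes the triple bond of carbon monoxide.

The geometries are those optimised in the gas phase, and a solvent model enters by single-point energies on them; one level serves throughout, B3LYP-D3(BJ)/def2-SVP, and the energies are electronic; the zero of every barrier is the reactant at its lowest located minimum. From the gas phase to a conductor-like polarizable continuum model of toluene this step's barrier goes from 36.6 kcal/mol to 37.4 kcal/mol; that makes a shift of +0.8 kcal/mol. In the class as counted, 453 steps, the same change of medium shifts the barrier by +1.1 kcal/mol in the median, and by +0.6 kcal/mol to +1.4 kcal/mol in eight of ten; this step, itself counted, lies within that span. When a further step of the class is taken up, add 1.1 kcal/mol to its barrier in the gas phase to estimate the one in the conductor-like model of toluene; that estimate has a margin of 0.5 kcal/mol (so far does the span reach from its median); the margin is as wide as the shift scatters in the class and says nothing of a model's accuracy. Carried out on this step, the rule gives 36.6 kcal/mol plus 1.1 kcal/mol, that is 37.7 kcal/mol, while the conductor-like model of toluene gives 37.4 kcal/mol, so that 0.3 kcal/mol lies between the two, inside the margin; the barrier in the gas phase, left as it is, lies 0.8 kcal/mol from the value computed in the conductor-like model of toluene.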